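`C/[CH:9]=[CH:4]\[CH:5]=[CH2:7].CC(=O)OC[CH:6]=[O:3]>>CC(=O)OC[C@H:6]1[CH2:7][CH:5]=[CH:4][C@H:9](C)[O:3]1`

`C/[CH:9]=[CH:4]\[CH:5]=[CH2:7].c1coc([CH:6]=[O:3])n1>>C[C@H:9]1[CH:4]=[CH:5][CH2:7][C@H:6](c2ncco2)[O:3]1`

The two reactions shown share their class: either one, taken from left to right as drawn, is a hetero-Diels-Alder reaction of a diene with a heterodienophile.

Just one thing differs between the two drawings: the group on C6, acetoxymethyl in the acetoxymethyl member and oxazol-2-yl in the oxazol-2-yl member. Left-hand side, for both members: two separate molecules. One is the same diene, its four chain carbons running C7, C5, C4, C9, with a methyl group on C9. The other is an aldehyde, its carbonyl made of C6 and O3. Right-hand side: one molecule, a six-membered ring of O3, C6, C7, C5, C4 and C9. Two new single bonds are there: C7-C6 forms and C9-O3 forms. No atoms come apart. C7-C5 drops to a single bond, C4-C9 drops to a single bond, C6-O3 drops to a single bond, and C5-C4 rises to a double bond. Now the changed group. On the left it sits directly on the carbonyl carbon C6. On the right it sits on C6 again, now a ring carbon bonded to O3 and C7. Either way it stands on an atom whose bonds change. The acetoxymethyl group is attached through its methylene carbon, the oxazol-2-yl group through the ring carbon between its ring oxygen and ring nitrogen.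

A reaction energy is, for both members, the difference between the separate, relaxed molecules of the two sides, left-hand side subtracted from right-hand side; the level B3LYP-D3(BJ)/def2-SVP and the gas phase are common to the four reaction energies; a difference of 1.0 kcal/mol or less is too close to call; above that, the lower reaction energy is the more negative or less positive one; the same structures, optimised at B3LYP-D3(BJ)/def2-SVP, are used for both kinds of energy, and the harmonic frequencies come from that level; the zero-point-corrected energy of a molecule is its electronic energy together with what its harmonic vibrations hold at absolute zero.

The acetoxymethyl member has a reaction energy of -30.1 kcal/mol in electronic energy, the oxazol-2-yl member one of -27.4 kcal/mol; the acetoxymethyl member's reaction energy is the lower of the two, by 2.7 kcal/mol.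

The acetoxymethyl member's reaction energy in the zero-point-corrected energy amounts to -24.5 kcal/mol, the oxazol-2-yl member's to -22.4 kcal/mol; the two differ by 2.1 kcal/mol, with the acetoxymethyl member the lower.

On paper, the oxazol-2-yl member's reaction forwards and the acetoxymethyl member's backwards add up to an exchange, whose energy is the oxazol-2-yl member's reaction energy less the acetoxymethyl member's.

The shifts from electronic energy to the zero-point-corrected energy are +5.6 kcal/mol (the acetoxymethyl member) and +5.0 kcal/mol (the oxazol-2-yl member); that takes the difference from +2.7 kcal/mol to +2.1 kcal/mol: a change of 0.6 kcal/mol.

From 1,245 reactions of this class 1,373 pairs were formed and counted: the median shift of a reaction energy is 5.4 kcal/mol in size, the median change of a difference 0.2 kcal/mol; eight in ten differences change by 0.4 kcal/mol or less; for the 977 pairs that can be ranked in electronic energy, the ranking in the zero-point-corrected energy is the same in 948, reversed in none and too close to call in 29; this pair is one of the pairs counted for the class.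

On a further pair from this class, carry the difference in electronic energy over unchanged; eight times out of ten the difference in the zero-point-corrected energy lies within 0.4 kcal/mol of that; the lower member stays the lower in 948 of 977 pairs that can be ranked; a difference changes by 0.2 kcal/mol in the median, a reaction energy on its own shifts by 5.4 kcal/mol: at least twice as much; whether the harmonic treatment is right in itself, these counts do not say.

Carried over unchanged, this pair's difference would be off by 0.6 kcal/mol, outside the 0.4 kcal/mol allowed; and the acetoxymethyl member keeps the lower reaction energy from electronic energy to the zero-point-corrected energy.

How often such an estimate holds was counted on some computed cases of the class; for further cases it may hold less often.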